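`C[C@@H:6]1[O:5][CH:9]=[C:8]1c1cccnc1`

A methyl group and a hydrogen sit on C6, a pyridine ring attached through the carbon meta to its nitrogen sits on C8, and a single hydrogen sits on C9, while O5 carries no substituent; these four atoms make up the four-membered ring of the reactant `C[C@@H:6]1[O:5][CH:9]=[C:8]1c1cccnc1`. The reaction as drawn is `C[C@@H:6]1[O:5][CH:9]=[C:8]1c1cccnc1>>C/[CH:6]=[C:8](\c1cccnc1)[CH:9]=[O:5]`. The step drawn here, read from left to right, is a four-electron ring opening of a 2H-oxete. In the reactant, O5 is joined by single bonds to C6 and to C9, and the one double bond of the four-membered ring lies between C9 and C8. C6 is the saturated ring carbon and a stereocentre, bonded to O5, to C8, to the methyl group and to its hydrogen. The pyridine ring is attached directly to C8, a carbon of the ring double bond, and C8 is the ring neighbour of both C6 and C9. Four bonds change among the labelled atoms. O5-C6 breaks, and it is the one bond of the reactant that is absent from the product. O5-C9 rises to a double bond. C8-C6 rises to a double bond. C9-C8 drops to a single bond. The product `C/[CH:6]=[C:8](\c1cccnc1)[CH:9]=[O:5]` is an open-chain unsaturated aldehyde with no four-membered ring: C9 now bears the aldehyde oxygen O5 as a terminal atom, and C6 is an alkene carbon with no stereocentre left there. As drawn, the methyl group on C6 and the aldehyde carbon C9 on C8 lie on opposite sides of the new carbon-carbon double bond. The geometries come from B3LYP-D3(BJ)/def2-SVP; the barriers, electronic energies in the gas phase, count from the reactant at its lowest located minimum. -1.7 kcal/mol: by so much this step's barrier moves from B3LYP-D3(BJ)/def2-SVP, 23.5 kcal/mol, to B3LYP-D3(BJ)/def2-TZVP, 21.8 kcal/mol. Among the 206 steps of its class computed alike the median move is -1.8 kcal/mol; between -2.4 kcal/mol and -1.3 kcal/mol lie eight of ten: this step lies inside that span. The barrier at B3LYP-D3(BJ)/def2-SVP with the class's median added came within 0.6 kcal/mol of the barrier at B3LYP-D3(BJ)/def2-TZVP in eight of ten or more of these steps: allow for as much on a next step of the class. This step's own sum, 21.7 kcal/mol, misses its barrier at B3LYP-D3(BJ)/def2-TZVP by 0.1 kcal/mol: within the allowance; with nothing added the two barriers lie 1.7 kcal/mol apart; this step is itself among the 206 steps counted.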